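`O=[C:9]=[C:1](F)F.CCC[C:6]#[C:8]C`

Start with what stays the same in both reactions. The partner `O=[C:9]=[C:1](F)F` is identical, with two fluorines on C1 and the carbonyl on C9, and the other molecule is in each case a alkyne carrying a methyl group on C8. Here is the propyl case: `O=[C:9]=[C:1](F)F.CCC[C:6]#[C:8]C>>CCC[C:6]1=[C:8](C)[C:1](F)(F)[C:9]1=O`. And here is the other one: `O=[C:9]=[C:1](F)F.C[C:8]#[C:6]C1OCCO1>>C[C:8]1=[C:6](C2OCCO2)[C:9](=O)[C:1]1(F)F`.

What happens to the atoms you see? Read the labels and you find the same changes in both. C1-C8 forms and C9-C6 forms. C1-C9 drops to a single bond. C6-C8, drawn triple, is drawn double in the product. Each product holds a four-membered ring of carbon atoms.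

So what differs? The group on C6: propyl in one reaction, 1,3-dioxolan-2-yl in the other. Notice where it sits. C6 is itself a reacting atom, one that gains a bond to C9, and the methyl group on C8 is untouched.

That leaves you with some open questions. What does the change do to the barrier? What happens at C9-C6, the new bond on the carbon that carries the group? What about C1-C8, at the other alkyne carbon? And where does each reaction end?

Take the barrier now. For the energies, here the level is ωB97M-V/def2-TZVP//B3LYP-D3(BJ)/def2-SVP in the gas phase, energies are told in electronic energy and a barrier is measured from the complex of the two partners, save where something else is named. In the calculation, from the propyl member to the 1,3-dioxolan-2-yl member the barrier in electronic energy above the complex of the two partners at ωB97M-V/def2-TZVP//B3LYP-D3(BJ)/def2-SVP in the gas phase goes up by 2.6 kcal/mol, from 6.9 kcal/mol to 9.5 kcal/mol.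

Now look at each transition state in turn. By bond order is meant the Wiberg bond order in the IAO basis, at B3LYP-D3(BJ)/def2-SVP. Which new bond has come further with propyl on C6, C9-C6 or C1-C8? C9-C6 is further along than C1-C8 at the transition state of the propyl member. And with the 1,3-dioxolan-2-yl group there? C9-C6 is further along than C1-C8 at the transition state of the 1,3-dioxolan-2-yl member.

Where on the path do these saddle points stand? The transition state is early in both members.

How do the two new bonds compare from one member to the other? The two members are about the same in the mean share of their change in bond order that the two forming bonds have made, the share of its change in bond order that C1-C8 has made, the share of its change in bond order that C9-C6 has made and the synchronicity, all at the transition state.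

Where does each path end? The reaction energy in electronic energy between the minima at the two ends of the path at ωB97M-V/def2-TZVP//B3LYP-D3(BJ)/def2-SVP in the gas phase for the propyl member, -71.3 kcal/mol, and that for the 1,3-dioxolan-2-yl member, -70.3 kcal/mol, are about the same.

Finally, set that gap in the barrier beside a second pair of barriers, and judge for yourself how far it hangs on the method. That second pair is a 5.0 kcal/mol barrier in electronic energy above the complex of the two partners at B3LYP-D3(BJ)/def2-SVP in the gas phase for the propyl member and a 7.6 kcal/mol barrier in electronic energy above the complex of the two partners at B3LYP-D3(BJ)/def2-SVP in the gas phase for the 1,3-dioxolan-2-yl member.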